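The groups beside the bond come first, and this drawing holds them: `[n:8]1c(SC)nc2[c:1](c([C:5](F)(F)F)c[nH]2)[c:7]1-[c:6]1[cH:9]cc(C)c[c:4]1[CH3:3]`. Next to the axis, C1 belongs to a fused ring, N8 is bare, C4 bears a methyl group and C9 bears a hydrogen You asked how one ring gets past the other, and every step of the answer runs through those neighbours. C6-C7 is the single bond joining the six-membered carbon ring to the fused pair of rings, and turning about it is the whole motion. The neural network potential OrbMol v2 yielded the geometries and energies. Look next at what hangs on each side. The fused pair joins a six-membered ring, holding N8 and another ring nitrogen, to a five-membered ring whose own nitrogen bears a hydrogen. A methylthio group sits on the ring carbon between the two nitrogens of the six-membered ring. C5 is the carbon of a trifluoromethyl group, attached to the five-membered ring at the atom bonded to C1. On the other side, H3 belongs to the methyl group on C4, H9 sits on C9, and a further methyl group stands on the ring carbon opposite C6. Start and end carry one drawing. The step is a rotation around the bond between two aromatic rings, through the flat form. The drawing leaves several things open. Which atoms meet as the rings pass? How far does the ring turn? Which contacts tighten on each edge? Does the joining bond or the angle at C7 give way? What does the passage cost, and where does it end?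

Take the meeting first. In the flat form C4 lines up with N8, and C9 with C1. The twist of one ring against the other is about 70° in the first minimum, 7° at the saddle and about 65° in the second minimum. The torsion C4-C6-C7-C1 measures 171° at the transition state. Now look along each edge in turn. On the edge where C4 faces N8, the closest contact at the transition state is H3···N8 at 2.48 Å. At the transition state, where C9 meets C1, H9···C5 is down to 2.23 Å. The potential stands in for ωB97M-V in def2-TZVPD. Turn next to the joint itself. C6-C7 stays at 1.49 Å throughout. The angle C6-C7-N8 passes from 117° through 115° at the saddle to 117°. Barriers start from the first minimum, as gas-phase electronic energy, unless said otherwise. The passage costs a barrier of 13.7 kcal/mol in electronic energy. A single starting conformer underlies the barrier. The same passage carries a free energy barrier of 15.6 kcal/mol at 298 K (low modes after Grimme). The end lies at 0.0 kcal/mol in electronic energy against the start, which counts as level. In free energy at 298 K the end lies at 0.3 kcal/mol against the start. Only this passage was computed, not the one that brings C4 past C1.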